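Start with the nitrone `C/[CH:4]=[N+:7](/C)[O-:9]`. C4 carries a methyl group and one hydrogen, N7 carries the other methyl group and O9, and the drawing puts a formal plus on N7 and a formal minus on O9. Now the partner, `COC(=O)CC[C:5]#[CH:6]`. C6 is the bare end of the triple bond and carries one hydrogen, while C5 carries a chain of two methylene groups that ends in the methyl ester. The two ends of the triple bond are different, and C4 and O9 each need a carbon. How many ways are there to pair them? Two.

Here is one pairing, the substituted carbon at carbon path: `C/[CH:4]=[N+:7](/C)[O-:9].COC(=O)CC[C:5]#[CH:6]>>COC(=O)CC[C:5]1=[CH:6][O:9][N:7](C)[C@@H:4]1C`. C4-C5 forms and O9-C6 forms. C4 ends up bonded to the carbon with the chain, and O9 to the carbon with the hydrogen. Here is the other, the substituted carbon at oxygen path: `C/[CH:4]=[N+:7](/C)[O-:9].COC(=O)CC[C:5]#[CH:6]>>COC(=O)CC[C:5]1=[CH:6][C@H:4](C)[N:7](C)[O:9]1`. C4-C6 forms and O9-C5 forms, and now O9 ends up on the carbon with the chain. Each path makes two bonds and gives a ring of five atoms, with N7, O9 and three carbons in it. On each, C4-N7 drops to a single bond, and the triple bond between C5 and C6 ends as a double bond.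

What is open for you? How high is each barrier from the shared start, which path has the lower one, and what differs between the two transition states?

You need one convention for the structures: the charges are IAO charges and the bond orders are of Wiberg's kind, in the IAO basis, at B3LYP-D3(BJ)/def2-SVP. Where on the road do the saddle points sit? The transition state is early in both paths, and at each of them the reacting atoms form a ring of five atoms.

Follow the substituted carbon at carbon path. Which of its two new bonds has come further? At the transition state of the substituted carbon at carbon path, C4-C5 and O9-C6 are about equally far along. And the two carbons of the triple bond? The optimised structure has -0.11 e on C5 at the transition state of the substituted carbon at carbon path and -0.16 e on C6. Now the substituted carbon at oxygen path. Its saddle point shows -0.28 e on C6 at the transition state of the substituted carbon at oxygen path and 0.01 e on C5.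

Now for the energies. Unless something else is named, an energy here is an electronic energy at ωB97M-V/def2-TZVP on geometries from B3LYP-D3(BJ)/def2-SVP in the gas phase and a barrier is counted from the separated molecules. How high are the two barriers? Going from the substituted carbon at carbon path to the substituted carbon at oxygen path lowers the barrier in electronic energy above the separated molecules at ωB97M-V/def2-TZVP//B3LYP-D3(BJ)/def2-SVP in the gas phase by 3.3 kcal/mol, from 15.8 kcal/mol to 12.5 kcal/mol. On that count, the substituted carbon at oxygen path is favoured over the substituted carbon at carbon path, of the paths computed.

What sets the two transition states apart? Take the balance between the two new bonds: the synchronicity at the transition state of the substituted carbon at oxygen path, 0.86, is smaller than that at the transition state of the substituted carbon at carbon path, 0.96. Now look at O9 itself. The charge on O9 at the transition state of the substituted carbon at oxygen path, -0.46 e, is more negative than that at the transition state of the substituted carbon at carbon path, -0.42 e. Next come the forming bonds as a pair, and C4: the two paths are about the same in the mean share of their change in bond order that the two forming bonds have made and the charge on C4, all at the transition state.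

And the products? The reaction energy in electronic energy between the separate, relaxed molecules of the two sides at ωB97M-V/def2-TZVP//B3LYP-D3(BJ)/def2-SVP in the gas phase on the substituted carbon at oxygen path, -50.7 kcal/mol, is lower than that on the substituted carbon at carbon path, -48.1 kcal/mol.

Finally, look at another pair of barriers. The barrier in electronic energy above the separated molecules at B3LYP-D3(BJ)/def2-SVP in the gas phase on the substituted carbon at oxygen path, 5.7 kcal/mol, is lower than that on the substituted carbon at carbon path, 9.5 kcal/mol.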